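The phenyl member: `c1ccc([N+:8](=[CH2:4])[O-:7])cc1.O=C1OC[CH:5]=[CH:2]1>>O=C1OC[C@H:5]2[O:7][N:8](c3ccccc3)[CH2:4][C@@H:2]12`

The ethyl member: `CC[N+:8](=[CH2:4])[O-:7].O=C1OC[CH:5]=[CH:2]1>>CC[N:8]1[CH2:4][C@@H:2]2C(=O)OC[C@@H:5]2[O:7]1`

The two reactions shown share their class: either one, taken from left to right as drawn, is a 1,3-dipolar cycloaddition of a nitrone to an alkene.

The alkene partner is the same in both members: a five-membered ring of a carbonyl carbon, a ring oxygen, a methylene carbon, C5 and C2, with C2 and C5 joined by a double bond. C2 is bonded to the carbonyl carbon, and C5 to the methylene carbon. Beside it on the left-hand side stands the nitrone, in which the methylene end C4 is double-bonded to N8; N8 bears a positive formal charge and O7, singly bonded to N8, a negative one. The right-hand side of each reaction holds one neutral molecule with two five-membered rings sharing the bond between C2 and C5. The new ring runs C2, C4, N8, O7, C5. Two bonds form, C4-C2 and O7-C5. C4-N8 drops to a single bond, and C2-C5 drops to a single bond. Both formal charges are gone, and C2 and C5 are drawn as stereocentres. The one group that is changed is the group on N8: a phenyl ring in the phenyl member, an ethyl group in the ethyl member. On each side it sits directly on N8, an atom whose bonds change, and it is attached through a carbon atom. C4 and O7 stand next to N8. The attached carbon of the group lies two bonds from C4 and two from O7.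

A difference of 1.0 kcal/mol or less is too close to call; above that, the lower reaction energy is the more negative or less positive one; gas phase and electronic energy are common to the four reaction energies; right-hand side less left-hand side, taken between the separate, relaxed molecules of the two sides: that is either member's reaction energy; reactants and products keep the structures optimised at B3LYP-D3(BJ)/def2-SVP, at whichever level their energy is computed.

For the reaction energy at B3LYP-D3(BJ)/def2-SVP the calculation returns -35.2 kcal/mol for the phenyl member and -31.4 kcal/mol for the ethyl member: a difference of 3.8 kcal/mol, and the phenyl member lies lower.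

Taken at ωB97M-V/def2-TZVP, the reaction energy is -36.9 kcal/mol in the phenyl member's case and -34.7 kcal/mol in the ethyl member's; the two differ by 2.2 kcal/mol, with the phenyl member the lower.

Run the ethyl member's reaction forwards and the phenyl member's backwards, on paper: the energy of that exchange is the ethyl member's reaction energy less the phenyl member's.

On going from B3LYP-D3(BJ)/def2-SVP to ωB97M-V/def2-TZVP the reaction energy of the phenyl member shifts by -1.7 kcal/mol, the one of the ethyl member by -3.3 kcal/mol; the difference was +3.8 kcal/mol and becomes +2.2 kcal/mol: a change of 1.6 kcal/mol.

Within the class (278 counted pairs from 342 reactions), this change of level shifts a reaction energy by 3.6 kcal/mol and the difference within a pair by 0.8 kcal/mol, median sizes; in eight pairs out of ten the difference changes by at most 1.7 kcal/mol; 191 pairs can be ranked at B3LYP-D3(BJ)/def2-SVP, and at ωB97M-V/def2-TZVP the ranking is unchanged in 161, reversed in 1 and lost, as too close, in 29; this pair is part of that count.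

If the pair is a new one of this class, the difference at B3LYP-D3(BJ)/def2-SVP serves as the estimate at ωB97M-V/def2-TZVP, to within 1.7 kcal/mol eight times out of ten; in 161 of the 191 ranked pairs the lower member stays the same; one reaction energy alone shifts by 3.6 kcal/mol in the median, at least double the 0.8 kcal/mol of a difference; agreement between the two settings is counted; the accuracy of either level is a separate matter.

This pair: a change of 1.6 kcal/mol in the difference, within the 1.7 kcal/mol that covers eight pairs in ten; at B3LYP-D3(BJ)/def2-SVP as at ωB97M-V/def2-TZVP, the lower reaction energy belongs to the phenyl member.

How often such an estimate holds was counted on some computed cases of the class; for further cases it may hold less often.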